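`CC[CH:8]=[O+:5][BH-:6](C)C`

Reading the drawing: C8 carries an ethyl group and one hydrogen, and B6 carries two methyl groups and H6, with O5 bonded to both C8 and B6: `CC[CH:8]=[O+:5][BH-:6](C)C>>CC[CH2:8][O:5][B:6](C)C`. The step drawn here, read from left to right, is a hydride shift from boron to carbon in the Lewis adduct of a borane and a carbonyl compound.

Left side: the adduct of propanal and dimethylborane. C8-O5 is drawn as a double bond, O5 has a formal positive charge, and B6 has a formal negative charge and four substituents. Right side: dimethyl(propoxy)borane, a neutral molecule with no formal charges. H6-C8 is the new bond on the product side, and B6-H6 is gone. C8-O5 drops to a single bond. C8 is a methylene carbon here, bearing the ethyl group, the former H6 and its original hydrogen. B6 has three substituents on this side: O5 and the two methyl groups.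

Electronic energies in the gas phase are used throughout; one set of geometries, optimised at B3LYP-D3(BJ)/def2-SVP, serves both levels; a reaction energy is the difference between the reactant and the product, each at its lowest located minimum. At B3LYP-D3(BJ)/def2-SVP this step's reaction energy is -44.1 kcal/mol; at B3LYP-D3(BJ)/def2-TZVP it is -43.4 kcal/mol: the reaction energy shifts by +0.7 kcal/mol. Within the class, over 253 counted steps, the shift has its median at +1.1 kcal/mol; +0.3 kcal/mol to +1.5 kcal/mol holds eight of ten; among those counted, this step lies inside that span. For a further step in this class, add 1.1 kcal/mol to its reaction energy at B3LYP-D3(BJ)/def2-SVP to estimate the one at B3LYP-D3(BJ)/def2-TZVP, allowing 0.8 kcal/mol (how far that span reaches from its median); such a margin covers the move from one level to the other and says nothing of the error left at the second. For this step the rule yields -44.1 kcal/mol plus 1.1 kcal/mol, that is -43.0 kcal/mol, where B3LYP-D3(BJ)/def2-TZVP gives -43.4 kcal/mol; the two values lie 0.4 kcal/mol apart, inside the margin.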